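`C[C:4](=[O:1])[C@@H:2](c1cccnc1)[SiH3:3]>>C/[C:4]([O:1][SiH3:3])=[CH:2]/c1cccnc1`

`C[C:4](=[O:1])[C@H:2](c1ccncc1)[SiH3:3]>>C/[C:4]([O:1][SiH3:3])=[CH:2]/c1ccncc1`

As drawn, from left to right, either reaction is a 1,3-shift of a silyl group from carbon to oxygen.

The single change between the two structures is the group on C2, which is 3-pyridyl in the 3-pyridyl member and 4-pyridyl in the 4-pyridyl member. Both groups are six-membered rings of five carbon atoms and one nitrogen atom, bound to C2 through a ring carbon. The ring nitrogen lies two ring bonds from that carbon in the 3-pyridyl member and three ring bonds from it in the 4-pyridyl member. Each reactant is a neutral ketone: C4 carries a methyl group, is double-bonded to O1 and is joined to C2, while C2 bears one hydrogen, the pyridyl group and the silyl group through Si3. In both reactions the Si3-O1 bond forms and the Si3-C2 bond breaks. C4-O1 drops to a single bond, and C2-C4 rises to a double bond. The varied group therefore sits directly on C2, an atom that loses a bond, and its ring nitrogen stands outside the reacting atoms. Each product is a silyl enol ether and an isomer of its reactant: O1 links the silyl group to C4, which keeps its methyl group, and C2 keeps its hydrogen and its pyridyl group.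

No lower barrier is named where the two lie within 1.0 kcal/mol; no structure is optimised anew for either level: the geometries are those of B3LYP-D3(BJ)/def2-SVP; both members' barriers are counted from the reactant at its lowest located minimum; the barriers are told in electronic energy, in the gas phase.

At B3LYP-D3(BJ)/def2-SVP the barrier is 32.0 kcal/mol for the 3-pyridyl member and 30.6 kcal/mol for the 4-pyridyl member; between the two lies a gap of 1.4 kcal/mol, the 4-pyridyl member being the lower.

For the 3-pyridyl member the barrier at B3LYP-D3(BJ)/def2-TZVP is 29.8 kcal/mol, for the 4-pyridyl member it is 28.5 kcal/mol, a gap of 1.3 kcal/mol with the 4-pyridyl member as the lower.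

With the change of level the 3-pyridyl member's barrier moves by -2.2 kcal/mol and the 4-pyridyl member's by -2.1 kcal/mol; the gap, the 4-pyridyl member's barrier less the 3-pyridyl member's, goes from -1.4 kcal/mol to -1.3 kcal/mol: a move of 0.1 kcal/mol.

Taking the counted pairs of the class together, 196 pairs of 185 reactions, the sizes of the moves have these medians: 1.6 kcal/mol for a barrier, 0.4 kcal/mol for a gap; for eight of ten gaps the move is 0.7 kcal/mol or less; of the 127 pairs whose gap is called at B3LYP-D3(BJ)/def2-SVP, the order is kept at B3LYP-D3(BJ)/def2-TZVP by 115, turned round by none and too close to call for 12; this pair is one of those counted.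

Should a further pair of this class come up, the gap at B3LYP-D3(BJ)/def2-SVP stands for the gap at B3LYP-D3(BJ)/def2-TZVP, give or take 0.7 kcal/mol in eight cases of ten; against a gap's 0.4 kcal/mol, a barrier's own median move is 1.6 kcal/mol: twice as much or more; none of these numbers says how accurate either level is.

For this pair the gap's move is 0.1 kcal/mol: within the 0.7 kcal/mol of eight in ten; the pair's order holds: the 4-pyridyl member has the lower barrier at B3LYP-D3(BJ)/def2-SVP and at B3LYP-D3(BJ)/def2-TZVP.

How often such an estimate holds was counted on some computed cases of the class; for further cases it may hold less often.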